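The bonds to be made and remade in the step `N/[CH:8]=[CH:5]/[C:1](N)=[CH:7]\O>>N[CH:8]1[CH:7](O)[C:1](N)=[CH:5]1` are C7-C8, C1-C7, C1-C5 and C5-C8. Sorted by what happens to the bonds, this step stands with steps that start from one molecule, from a public data set, recomputed alike, in which likewise a carbon-carbon bond forms, a carbon-carbon single bond becomes a double bond and two carbon-carbon double bonds become single bonds. The sorting looks at the changing bonds and at which of them share an atom, at nothing beyond in the molecule; the members hold up to 10 non-hydrogen atoms. The reactant is an open-chain diene of four carbons, linked in the order C8, C5, C1, C7, with double bonds C5-C8 and C1-C7 joined through the single bond C1-C5. Each end of the chain carries a heteroatom group: C8 bears an amino group and a hydrogen, C7 a hydroxy group and a hydrogen. Of the inner carbons, C1 bears a second amino group and C5 a hydrogen. As drawn, the amino group on C8 stands trans to C1 across its double bond, and the hydroxy group on C7 stands cis to C5 across its double bond. The two chain ends meet: C7-C8 forms as a new single bond. C5-C8 drops to a single bond, C1-C7 drops to a single bond, and C1-C5 rises to a double bond. The product is a cyclobutene with a new four-membered carbon ring: C7 and C8 are now saturated ring carbons carrying the hydroxy and the amino group, and the ring double bond has the amino-bearing C1 at one end and C5, with its hydrogen, at the other. Both barriers are electronic energies in the gas phase, counted from the minimum at the reactant end of the path, on geometries from B3LYP-D3(BJ)/def2-SVP. At B3LYP/def2-SVP this step's barrier is 36.6 kcal/mol, at B3LYP-D3(BJ)/def2-SVP 35.8 kcal/mol: a move by -0.8 kcal/mol. Eight of ten of the 388 steps of its class computed alike show a move between -1.2 kcal/mol and +0.1 kcal/mol, with a median of -0.5 kcal/mol: this step lies inside that span. The class's median move is small, -0.5 kcal/mol, so it is the allowance that counts; take the barrier at B3LYP/def2-SVP of a next step computed alike and add the median of its class; the barrier at B3LYP-D3(BJ)/def2-SVP should lie within 0.7 kcal/mol of that: it held in eight of ten or more of these steps. Left as it stands, this step's 36.6 kcal/mol at B3LYP/def2-SVP lies 0.8 kcal/mol from its barrier at B3LYP-D3(BJ)/def2-SVP; adding the median gives 36.1 kcal/mol and leaves 0.3 kcal/mol: within the allowance. This step is itself among the 388 steps counted.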